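How high is the barrier when a rhodium centre takes a ring carbon from its hydrogen in this complex? The answer begins with the drawing of the step: `[Rh+2:5]<-1<-2<-3<-4([O:6]C(=[O:3])C)(<-[cH]5[cH]4[cH]1[cH]3[cH-]52)<-[n:4]1c(-c2[n+](cc(C)c[cH:1]2)[O-])nc2C(OC(c2n1)(C)C)(C)C>>[Rh+2:5]<-1<-2<-3<-4<-5(<-[cH]6[cH]5[cH]4[cH]3[cH-]62)([c:1]2cc(C)c[n+]([O-])c2-c2nc3c(C(C)(C)OC3(C)C)n[n:4]21)<-[O:6]=C(C)[OH:3]`

The step is a metalation of an aromatic carbon by rhodium, with the proton passed to a bound carboxylate. An arrow in the drawing marks a ligand atom that lends electrons to the metal, and neighbouring carbons with arrows are held side-on as one unit. Coordinates and energies were produced by OrbMol v2, a neural network potential. At the start Rh5 carries cyclopentadienyl and acetate. A third contact comes from N4, a member of a six-membered ring with three nitrogens. That ring is fused to a five-membered ring holding one oxygen and two carbons, each with a pair of methyl groups. The carbon next to N4 outside the fusion carries a pyridine ring, whose nitrogen bears an oxide oxygen and whose carbon framework bears one methyl group. C1 belongs to this pyridine ring and sits beside the carbon that links the two rings. In the acetate, O6 is attached to the metal and O3 hangs free. The oxide oxygen stays off the metal in both drawings.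

By the drawing, Rh5-C1 and H1-O3 form, and C1-H1 breaks. Rh5, N4, the two linking carbons and C1 make a new five-membered ring at the end, and acetic acid stays on the metal through O6.

The drawing leaves three matters open. Does the metal already hold C1 at the saddle point, and how far has the hydrogen travelled there? Does O6 keep its place on Rh5 during the transfer? Has the new ring taken its final shape at the transition state?

The metal and carbon come first. Rh5-C1 measures 2.23 Å at the transition state, against 2.93 Å at the start and 2.02 Å at the end. The moving hydrogen comes next. At the start C1-H1 is 1.08 Å, at the transition state 1.27 Å, and H1-O3 moves from 1.41 Å at the transition state to 0.98 Å at the end. The angle C1-H1-O3 measures 162° at the saddle. For the acetate, the oxygen on the metal gives the answer. Rh5-O6 is 2.05 Å at the saddle, against 2.02 Å at the start and 2.14 Å at the end. The angle N4-Rh5-C1 is 78° in the transition structure and 79° at the end, and the angle O6-Rh5-C1 measures 102° at the transition state.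

The energies come last. OrbMol v2 imitates ωB97M-V/def2-TZVPD; a small network trained at this level on similar steps corrected the electronic energies. The complex is a singly charged cation, computed without a counterion. The zero is the starting minimum, in gas-phase electronic energy. On that scale the step has a barrier of 10.2 kcal/mol. The barrier rests on one starting conformer. The barrier starts from the form with one free carboxylate arm, not from the chelate. The second minimum sits 13.4 kcal/mol below the first, which leaves 23.6 kcal/mol for the reverse step. Electronic energies hold no zero-point energy, and a hydrogen moves in this step.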